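Which bonds have to be made and which broken here, and between which labelled atoms? Take them from the reaction as drawn: `C/[N:5]=[C:6](\c1ccc(C(=O)C(F)(F)F)cc1)[N:9]=[N+:1]=[N-:2]>>C[n:5]1[c:6](-c2ccc(C(=O)C(F)(F)F)cc2)[n:9][n:1][n:2]1`. As drawn, from left to right, this step is an azide-tetrazole ring closure. N5-N2 forms. As drawn, that is the one new bond, and nothing breaks. What do you start from? In `C/[N:5]=[C:6](/[N:9]=[N+:1]=[N-:2])c1ccc(C(=O)C(F)(F)F)cc1` you have an open chain in which N5 carries a methyl group and is double-bonded to C6. What else sits on C6? Two things: a phenyl ring, with a trifluoroacetyl group at its para position, and the azide group, attached through N9. Follow that azide group along and you meet N9, N1 and N2 in a row, with a formal plus charge on N1 and a formal minus charge on N2. N2, the far end of that row, is the atom that reaches N5. Both ends of the new bond lie in the one molecule, so one reactant gives one product. And what do you end with? The product `C[n:5]1[n:2][n:1][n:9][c:6]1-c1ccc(C(=O)C(F)(F)F)cc1` holds a five-membered ring of four nitrogens and one carbon, and its drawing carries no formal charge on any atom. Write that ring with localised single and double bonds and you can read off three further changes. N5-C6 drops to a single bond. C6-N9 rises to a double bond. N9-N1 drops to a single bond. A solvent model enters by single points alone, on the geometries optimised in the gas phase; the barriers told here are electronic energies, all at B3LYP-D3(BJ)/def2-SVP; barriers are heights above the reactant at its lowest located minimum. From the gas phase to a conductor-like polarizable continuum model of toluene this step's barrier goes from 13.2 kcal/mol to 13.0 kcal/mol; that makes a shift of -0.2 kcal/mol. Taking the 414 counted steps of the class together, the shift of the barrier has -0.6 kcal/mol as its median and -0.9 kcal/mol to -0.2 kcal/mol as the span of eight in ten; this step, itself counted, lies at the upper edge of that span. For a further step that belongs to this class, the barrier in the conductor-like model of toluene is estimated as the one in the gas phase less 0.6 kcal/mol, in most cases within 0.4 kcal/mol (so far does the span reach from its median); the margin is on the shift alone, not on how true the continuum model is; more than half of the median shift is margin here (0.4 kcal/mol of 0.6 kcal/mol): the direction carries to a further step, the size much less so. On the present step 13.2 kcal/mol less 0.6 kcal/mol comes out at 12.6 kcal/mol, beside 13.0 kcal/mol computed in the conductor-like model of toluene, so that 0.4 kcal/mol lies between the two, inside the margin; had nothing been taken off, only 0.2 kcal/mol would lie between the two: this step is served better without the rule.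

How often such an estimate holds was counted on some computed cases of the class; for further cases it may hold less often.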